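Notes to self on the amino shift in `C[C:2](C)=[C:6]([C-:5]=[NH2+:3])[NH2:1]>>C[C:2](C)([C:6]#[C:5][NH2:3])[NH2:1]`.

Bonds to be made and broken: C2-N1 forms, and N1-C6 breaks. Both involve the same nitrogen, N1, the amino group that moves from one carbon to its neighbour. In the reactant `C[C:2](C)=[C:6]([NH2:1])[C-:5]=[NH2+:3]` the amino nitrogen N1 sits on C6, and C6 is drawn with a double bond to C2, the carbon carrying the two methyl groups. C6 also carries C5, which is drawn with a negative formal charge and a double bond to N3, the positively charged nitrogen. In the product `C[C:2](C)([NH2:1])[C:6]#[C:5][NH2:3]` the amino group is on C2, which now has four single bonds, and C6 is joined to C5 by a triple bond, with N3 as a plain amino group at the end of it.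

Reading the drawings for the other three bonds: C2-C6 drops to a single bond. C6-C5 goes from single as drawn to triple as drawn. N3-C5 drops to a single bond. The atoms N1, C2 and C6 are mutually linked while the nitrogen is in transit, so the transition state holds a ring of three atoms, and the changes at C5 and N3 lie outside that ring.

Questions for the walk along the path. Where does the transition state lie in the stretch where the bonds change? Does the nitrogen take hold of C2 and let go of C6 in one motion, or one after the other? How high is the climb?

Conventions, so I do not mix things up later: the level is B3LYP-D3(BJ)/def2-SVP in the gas phase and the energies are given in electronic energy, unless something else is named; a barrier is counted from the minimum at the reactant end of the path. Also, bond orders are Wiberg bond orders in the IAO basis.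

Starting from the reactant end, the thing to look at is how close N1 has come to C2 and whether its bond to C6 still has the length of a single bond. On the way up, at 25% of the stretch of the path in which the bonds change the electronic energy at B3LYP-D3(BJ)/def2-SVP in the gas phase is 58.2 kcal/mol above the minimum at the reactant end of the path, with C2-N1 at 1.96 Å (bond order 0.39), N1-C6 at 1.47 Å (0.93).

Next, the location of the saddle point: the transition state comes at 33% of the stretch of the path in which the bonds change. The climb to it comes out as a 59.8 kcal/mol barrier in electronic energy above the minimum at the reactant end of the path at B3LYP-D3(BJ)/def2-SVP in the gas phase. A single-point check on the same geometry yields a 59.1 kcal/mol barrier in electronic energy above the minimum at the reactant end of the path at ωB97M-V/def2-TZVP//B3LYP-D3(BJ)/def2-SVP in the gas phase.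

Beyond the top, look at the same two distances again, and at how the two bond orders of N1 stand against each other in the three-atom ring. In the computed path, at 51% of the stretch of the path in which the bonds change the electronic energy at B3LYP-D3(BJ)/def2-SVP in the gas phase is 53.5 kcal/mol above the minimum at the reactant end of the path, with C2-N1 at 1.65 Å (bond order 0.78), N1-C6 at 1.55 Å (0.72).

That leaves the question of sequence for the two bonds at nitrogen, and the calculation settles it: along the path C2-N1 changes before N1-C6.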